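The bonds to be made and broken are named by their atom labels in the reaction as drawn: `CC(=O)O/[CH:5]=[CH:4]/[CH:1]=[CH:7]/C.N#C[C:6]#[CH:2]>>CC(=O)O[C@H:5]1[CH:4]=[CH:1][C@@H:7](C)[C:6](C#N)=[CH:2]1`. The step drawn here, read from left to right, is a Diels-Alder reaction with an alkyne as the dienophile.

Two bonds have to be made, C7-C6 and C5-C2. What is broken is bond order alone: no pair of atoms bonded in the reactants comes apart. The diene `C/[CH:7]=[CH:1]/[CH:4]=[CH:5]/OC(C)=O` is an open chain of four carbon atoms, C5, C4, C1 and C7, drawn with the double bonds C4-C5 and C7-C1 joined by the single bond C1-C4. C5, at one end of that chain, carries a hydrogen and the acetoxy group, attached through its oxygen. C7, at the other end, carries a hydrogen and a methyl group. C4 and C1 each carry one hydrogen. The alkyne `[CH:2]#[C:6]C#N` has the triple bond C6-C2, with the cyano group on C6 and a hydrogen on C2. The labels pair the ends of the two molecules: C7 meets the cyano-bearing C6, and C5 meets the hydrogen-bearing C2.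

In the product `CC(=O)O[C@H:5]1[CH:4]=[CH:1][C@@H:7](C)[C:6](C#N)=[CH:2]1`, C7-C6 and C5-C2 close a six-membered carbocycle. C1-C4 rises to a double bond, while C7-C1 and C4-C5 each drops to a single bond. C6-C2, a triple bond in the alkyne, is a double bond in the ring. C5 and C7 are now saturated stereocentres, and they separate the two ring double bonds, with the acetoxy group on C5, the methyl group on C7 and the cyano group on C6.

Barriers from the separated molecules, in electronic energy, in the gas phase, on geometries optimised at B3LYP-D3(BJ)/def2-SVP. 19.4 kcal/mol at B3LYP/def2-SVP, 10.7 kcal/mol at B3LYP-D3(BJ)/def2-SVP: this step's barrier moves by -8.7 kcal/mol between the two. Over 78 steps of the class, computed alike, that change has a median of -8.5 kcal/mol; its middle eight tenths run from -9.8 kcal/mol to -7.3 kcal/mol: this step lies inside that span. For a next step of this class computed alike: add the class's median to the barrier at B3LYP/def2-SVP and allow for 1.3 kcal/mol: in eight of ten or more of these steps the sum lay that near the barrier at B3LYP-D3(BJ)/def2-SVP. This step's own sum, 10.9 kcal/mol, misses its barrier at B3LYP-D3(BJ)/def2-SVP by 0.2 kcal/mol: within the allowance; taken as it is, the barrier at B3LYP/def2-SVP misses that at B3LYP-D3(BJ)/def2-SVP by 8.7 kcal/mol; this step is itself among the 78 steps counted. B3LYP-D3(BJ)/def2-SVP puts this step's barrier too low: on the same geometries ωB97M-V/def2-TZVP gives 17.9 kcal/mol.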